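The question is how high the barrier lies for the step that joins `[O:7]=[C:2](O)O` and `N/[CH:1]=[N:4]/N` into `N[C@H]1N(N)OC1(O)O`, and what each level of theory gives for it.

Two bonds have to be made, C2-C1 and O7-N4. C2-O7 drops to a single bond, and C1-N4 drops to a single bond. In the first molecule, C2 carries two hydroxyl groups and the doubly bonded oxygen O7. In the second, C1 carries an amino group and a hydrogen, and N4 carries another amino group. The product as drawn holds a four-membered ring of N4, O7, C2 and C1, with both hydroxyl groups on C2 and one amino group on each of C1 and N4.

At the saddle point the reacting atoms form a ring of four atoms. This saddle point and the minima on both sides were optimised at B3LYP-D3(BJ)/def2-SVP, and each other level here is a single point on those geometries. How high is the barrier at the level of the geometries? What do M06-2X/def2-TZVP and ωB97M-V/def2-TZVP give, and by how much does each differ from it?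

What follows is electronic energy at B3LYP-D3(BJ)/def2-SVP in the gas phase wherever nothing else is named, with each barrier counted from the separated molecules. The calculation on the optimised structures gives a barrier in electronic energy above the separated molecules at B3LYP-D3(BJ)/def2-SVP in the gas phase that comes to 61.4 kcal/mol. Of the two single points, the first gives a barrier in electronic energy above the separated molecules at M06-2X/def2-TZVP//B3LYP-D3(BJ)/def2-SVP in the gas phase that comes to 64.3 kcal/mol. Going from B3LYP-D3(BJ)/def2-SVP to M06-2X/def2-TZVP//B3LYP-D3(BJ)/def2-SVP, in electronic energy in the gas phase, raises the barrier, counted from the separated molecules, by 2.9 kcal/mol. The second single point gives a barrier in electronic energy above the separated molecules at ωB97M-V/def2-TZVP//B3LYP-D3(BJ)/def2-SVP in the gas phase that comes to 61.9 kcal/mol. Going from B3LYP-D3(BJ)/def2-SVP to ωB97M-V/def2-TZVP//B3LYP-D3(BJ)/def2-SVP, in electronic energy in the gas phase, moves the barrier, counted from the separated molecules, by 0.6 kcal/mol, which counts as about the same.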